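`COc1ccc([N+:4]([BH3-:9])=[CH2:1])cc1>>COc1ccc([N:4]([BH2:9])[CH3:1])cc1`

`c1cc([N+:4]([BH3-:9])=[CH2:1])co1>>c1cc([N:4]([BH2:9])[CH3:1])co1`

One class holds both reactions shown: taken from left to right as drawn, either one is a hydride shift from boron to carbon in the Lewis adduct of a borane and an imine.

Both members share one reacting unit. On the left-hand side of each reaction stands a single molecule in which boron B9 carries three hydrogens, H9 among them, and is bonded to nitrogen N4, while N4 is joined by a double bond to the methylene carbon C1. As drawn, N4 bears a formal positive charge and B9 a formal negative one. The right-hand side is again a single molecule, uncharged as drawn, in which C1 is a methyl carbon on N4 and B9 carries two hydrogens. In both reactions the new bond on the right-hand side is H9-C1; B9-H9 breaks, and C1-N4 drops to a single bond. One group differs between the members: the group on N4. It is bonded directly to N4 on both sides, so it stands on an atom whose bonds change. In the 4-methoxyphenyl member it is a benzene ring with a methoxy group para to N4. In the 3-furyl member it is a furan ring, attached to N4 through a ring carbon separated from the ring oxygen by one carbon.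

A difference of 1.0 kcal/mol or less is too close to call; above that, the lower reaction energy is the more negative or less positive one; for both members the reaction energy is taken between the reactant and the product, each at its lowest located minimum, right-hand side less left-hand side; what is compared throughout is the reaction energy at B3LYP-D3(BJ)/def2-SVP in the gas phase; structures are not part of the comparison: reactants and products are those of B3LYP-D3(BJ)/def2-SVP, and so are the harmonic frequencies; in the free energies the temperature is 298.15 K and each molecule is an ideal gas at 1 atm.

In electronic energy the reaction energy of the 4-methoxyphenyl member is -30.4 kcal/mol and that of the 3-furyl member -32.2 kcal/mol, so that the 3-furyl member lies 1.8 kcal/mol lower.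

Taken in free energy, the reaction energy is -28.4 kcal/mol in the 4-methoxyphenyl member's case and -29.8 kcal/mol in the 3-furyl member's; the 3-furyl member's reaction energy is the lower of the two, by 1.4 kcal/mol.

On paper, the 3-furyl member's reaction forwards and the 4-methoxyphenyl member's backwards add up to an exchange, whose energy is the 3-furyl member's reaction energy less the 4-methoxyphenyl member's.

As the kind of energy changes, the 4-methoxyphenyl member's reaction energy shifts by +2.0 kcal/mol, the 3-furyl member's by +2.4 kcal/mol; the difference was -1.8 kcal/mol and becomes -1.4 kcal/mol: a change of 0.4 kcal/mol.

In this class, where 130 pairs of 95 reactions are counted, by size, reaction energies shift by 2.0 kcal/mol in the median and differences change by 0.5 kcal/mol; eight in ten differences change by no more than 1.1 kcal/mol; of 86 pairs with a lower member in electronic energy, that member is still the lower in free energy in 70, the other one in none, and the call is too close in 16; the pairs counted for the class include this pair.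

In the case of one more pair from this class, no correction is applied: the difference in electronic energy is taken over in free energy, and eight times out of ten that misses by 1.1 kcal/mol or less; of the 86 ranked pairs the ranking survives in 70; for a single reaction energy the median shift is 2.0 kcal/mol: at least twice a difference's 0.5 kcal/mol; the accuracy of the harmonic treatment is not what these counts test.

For this pair the rule is off by 0.4 kcal/mol, a miss within the 1.1 kcal/mol that covers eight pairs in ten; and the 3-furyl member keeps the lower reaction energy from electronic energy to free energy.

How often such an estimate holds was counted on some computed cases of the class; for further cases it may hold less often.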